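Start with the groups at the reacting atoms of `[H]/N=[C:6](/N)[CH:9](C)[O:5][C:8](C)=O>>C[CH:9]=[O:5].[H]/N=[C:6](/N)[C:8](C)=O`: C6 carries an imine nitrogen with its hydrogen and an amino group, C9 carries a hydrogen and a methyl group, and C8 carries a methyl group and a carbonyl oxygen. The steps classed with this one are steps that start from one molecule, taken from two public data sets and computed anew; they share one pattern of bonds with it: a carbon-carbon bond forms, a carbon-carbon bond breaks, a carbon-oxygen bond breaks and a carbon-oxygen single bond becomes a double bond. In the steps of one class the same bonds change and the same ones share an atom; the members have at most 10 non-hydrogen atoms. What links these atoms in the single starting molecule, `[H]/N=[C:6](/N)[CH:9](C)[O:5][C:8](C)=O`? C9 is bonded to C6 and to O5, and O5 is bonded to C8. You are looking at an ester group, with C8 as its carbonyl carbon and O5 as its alkoxy oxygen, and at an amidine unit around C6. Which bonds change? Two break: C9-C6 and C8-O5. One forms: C8-C6. And C9-O5 rises to a double bond. Where do you find a ring? At the saddle point, where the reacting atoms C6, C9, O5 and C8 form a ring of four atoms. What leaves? Two molecules: `C[CH:9]=[O:5]`, acetaldehyde, with O5 now its carbonyl oxygen on C9, and `[H]/N=[C:6](/N)[C:8](C)=O`, with C6 now bearing C8 as an acetyl group. Electronic energies in the gas phase, barriers from the minimum at the reactant end of the path; both levels on geometries from B3LYP-D3(BJ)/def2-SVP. This step's barrier is 84.1 kcal/mol at B3LYP/def2-SVP and 82.0 kcal/mol at B3LYP-D3(BJ)/def2-SVP: it moves by -2.1 kcal/mol. Its class, 107 steps computed alike, has a median of -1.2 kcal/mol for that change, with eight of ten from -2.2 kcal/mol to -0.3 kcal/mol: this step lies inside that span. With the median of the class added, the barrier at B3LYP/def2-SVP met the one at B3LYP-D3(BJ)/def2-SVP within 1.0 kcal/mol in eight of ten or more of the counted steps; the same sum and allowance serve for a next step computed alike. With nothing added this step's barriers at B3LYP/def2-SVP and at B3LYP-D3(BJ)/def2-SVP lie 2.1 kcal/mol apart; once the median is added the distance is 0.9 kcal/mol (the sum: 82.9 kcal/mol): within the allowance. The 107 steps counted include this step.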